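What is the barrier of the step `CC[C:2](C(=[OH+])/[CH:3]=[CH:1]/F)=[CH2:9]>>CC[C+:2]1C(O)=[CH:3][C@H:1](F)[CH2:9]1`, and what becomes of that number as the kind of energy quoted is changed?

C9-C1 forms, joining the terminal methylene carbon C9 to C1, the carbon that bears fluorine. No bond is drawn as broken. C9-C2 drops to a single bond. C3-C1 drops to a single bond as well, and the bond between C3 and the carbon that bears the oxygen rises to a double bond. The positive charge, drawn on the protonated oxygen of the reactant, stands in the product on C2, the carbon that carries the ethyl group, and the oxygen ends up in a hydroxyl group. The drawn product holds a five-membered ring. As drawn, from left to right, this step is a Nazarov cyclisation.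

Two questions are open. How high does the saddle point between these two structures lie? And how far does that height depend on the energy chosen to express it?

Energies are given in electronic energy at ωB97M-V/def2-TZVP//B3LYP-D3(BJ)/def2-SVP in the gas phase, unless something else is named, and a barrier is counted from the reactant at its lowest located minimum. The saddle point of this step stands at a barrier in electronic energy above the reactant at its lowest located minimum at ωB97M-V/def2-TZVP//B3LYP-D3(BJ)/def2-SVP in the gas phase that comes to 15.6 kcal/mol.

Vibration enters next, through the zero-point term. With it, the calculation finds a barrier in electronic energy with zero-point energy above the reactant at its lowest located minimum at ωB97M-V/def2-TZVP//B3LYP-D3(BJ)/def2-SVP in the gas phase that comes to 14.7 kcal/mol. Taken as a shift, going from electronic energy to electronic energy with zero-point energy at B3LYP-D3(BJ)/def2-SVP in the gas phase moves the barrier, counted from the reactant at its lowest located minimum, by 0.9 kcal/mol, which counts as about the same.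

The enthalpy of activation is the enthalpy of the saddle point minus that of the reactant, with vibrational and thermal energy counted in both. For this step the next rung is a barrier in enthalpy above the reactant at its lowest located minimum at ωB97M-V/def2-TZVP//B3LYP-D3(BJ)/def2-SVP in the gas phase that comes to 14.1 kcal/mol. As a shift, going from electronic energy to enthalpy at B3LYP-D3(BJ)/def2-SVP in the gas phase lowers the barrier, counted from the reactant at its lowest located minimum, by 1.5 kcal/mol.

Free energy comes next, and the saddle point stands at a barrier in free energy (harmonic, 1 atm) above the reactant at its lowest located minimum at ωB97M-V/def2-TZVP//B3LYP-D3(BJ)/def2-SVP in the gas phase that comes to 15.8 kcal/mol. As a shift, going from electronic energy to free energy (harmonic, 1 atm) at B3LYP-D3(BJ)/def2-SVP in the gas phase moves the barrier, counted from the reactant at its lowest located minimum, by 0.2 kcal/mol, which counts as about the same.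

What does the treatment of the low modes do to this figure? The step then shows a barrier in free energy (low modes after Grimme, 1 atm) above the reactant at its lowest located minimum at ωB97M-V/def2-TZVP//B3LYP-D3(BJ)/def2-SVP in the gas phase that comes to 15.5 kcal/mol.

And the standard state? The harmonic treatment gives a barrier in free energy (harmonic, 1 M) above the reactant at its lowest located minimum at ωB97M-V/def2-TZVP//B3LYP-D3(BJ)/def2-SVP in the gas phase that comes to 15.8 kcal/mol. With the low modes after Grimme, the step has a barrier in free energy (low modes after Grimme, 1 M) above the reactant at its lowest located minimum at ωB97M-V/def2-TZVP//B3LYP-D3(BJ)/def2-SVP in the gas phase that comes to 15.5 kcal/mol.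

Where does the step lead? The path ends with a reaction energy in electronic energy between the minima at the two ends of the path at ωB97M-V/def2-TZVP//B3LYP-D3(BJ)/def2-SVP in the gas phase that comes to -6.5 kcal/mol. The calculation also returns a reaction energy in electronic energy between the minima at the two ends of the path at B3LYP-D3(BJ)/def2-SVP in the gas phase that comes to -4.0 kcal/mol.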